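Two bonds have to be made in `N#C[C:3]1=[CH:2]C[CH:9]=[CH:5]1.COC[C:4](C)=[S:6]>>COC[C@:4]1(C)[C@@H:2]2C[C@@H:9]([CH:5]=[C:3]2C#N)[S:6]1`, C2-C4 and C9-S6, and none is drawn as broken outright. C4-S6 drops to a single bond, as do C2-C3 and C5-C9, while C3-C5 rises to a double bond. The step drawn here, read from left to right, is a hetero-Diels-Alder reaction of a diene with a thiocarbonyl compound. At the transition state the reacting atoms form a ring of six atoms, and the saddle point in question is the exo one, reckoned by the methoxymethyl group.

A sceptic stops at the phrase "the barrier of this step". What exactly is being quoted? In which kind of energy is the height taken? From which zero is it counted? These questions have to be settled each time a number is named, and nothing can be said about the height until they are. Here the level is ωB97M-V/def2-TZVP//B3LYP-D3(BJ)/def2-SVP in the gas phase, energies are told in electronic energy and a barrier is measured from the separated molecules, save where something else is named.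

On that footing the step has a barrier of 7.5 kcal/mol in electronic energy above the separated molecules at ωB97M-V/def2-TZVP//B3LYP-D3(BJ)/def2-SVP in the gas phase. That figure leaves out all vibration. What does the zero-point energy do to it? With that term included, the count comes to a barrier of 9.5 kcal/mol in electronic energy with zero-point energy above the separated molecules at ωB97M-V/def2-TZVP//B3LYP-D3(BJ)/def2-SVP in the gas phase.

Next comes heat. The enthalpy of activation is the heat taken up at constant pressure in passing from the starting molecules to the saddle point. The enthalpy count stands at a barrier of 8.7 kcal/mol in enthalpy above the separated molecules at ωB97M-V/def2-TZVP//B3LYP-D3(BJ)/def2-SVP in the gas phase.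

Free energy asks for two further choices: how the low modes are treated, and which standard state applies. Taken with harmonic modes, the calculation returns a barrier of 23.6 kcal/mol in free energy (harmonic, 1 atm) above the separated molecules at ωB97M-V/def2-TZVP//B3LYP-D3(BJ)/def2-SVP in the gas phase. The other treatment of the low modes yields a barrier of 23.8 kcal/mol in free energy (low modes after Grimme, 1 atm) above the separated molecules at ωB97M-V/def2-TZVP//B3LYP-D3(BJ)/def2-SVP in the gas phase. What does the standard state contribute? Moved to the other standard state, the harmonic count becomes a barrier of 21.7 kcal/mol in free energy (harmonic, 1 M) above the separated molecules at ωB97M-V/def2-TZVP//B3LYP-D3(BJ)/def2-SVP in the gas phase. The same move with the other low-mode treatment brings a barrier of 21.9 kcal/mol in free energy (low modes after Grimme, 1 M) above the separated molecules at ωB97M-V/def2-TZVP//B3LYP-D3(BJ)/def2-SVP in the gas phase.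

Every one of these counts starts from the separated molecules. How high does the saddle point stand above the complex that the two molecules form? In electronic energy the step has a barrier of 13.4 kcal/mol in electronic energy above the complex of the two partners at ωB97M-V/def2-TZVP//B3LYP-D3(BJ)/def2-SVP in the gas phase. From that same complex, the free-energy count with the low-mode treatment comes to a barrier of 16.5 kcal/mol in free energy (low modes after Grimme, 1 atm) above the complex of the two partners at ωB97M-V/def2-TZVP//B3LYP-D3(BJ)/def2-SVP in the gas phase.

How far apart do the two zeros lie? Counted from the complex of the two partners the barrier in electronic energy at B3LYP-D3(BJ)/def2-SVP in the gas phase is 8.7 kcal/mol higher than counted from the separated molecules. Keep basis-set superposition in mind: with a double-zeta basis, partners that sit close use each other's basis functions, so the complex and the saddle point both come out a few kcal/mol too low relative to the separated molecules.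

Where does the step lead? The step has a -21.3 kcal/mol reaction energy in electronic energy between the minima at the two ends of the path at B3LYP-D3(BJ)/def2-SVP in the gas phase. The path ends with a -25.8 kcal/mol reaction energy in electronic energy between the minima at the two ends of the path at ωB97M-V/def2-TZVP//B3LYP-D3(BJ)/def2-SVP in the gas phase.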